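The cyanomethyl member: `C[C:2]#[N+:7][S-:1].C[C:8](C)=[CH:5]CC#N>>C[C:2]1=[N:7][S:1][C:8](C)(C)[C@@H:5]1CC#N`. The ethoxy member: `C[C:2]#[N+:7][S-:1].CCO[CH:5]=[C:8](C)C>>CCO[C@@H:5]1[C:2](C)=[N:7][S:1][C:8]1(C)C`. One class holds both reactions shown: taken from left to right as drawn, either one is a 1,3-dipolar cycloaddition of a nitrile sulfide to an alkene.

The single change between the two structures is the group on C5: a cyanomethyl group in the cyanomethyl member, an ethoxy group in the ethoxy member. The left-hand side of each reaction holds two separate molecules. One is the same in both members: the nitrile sulfide, a chain of C2, N7 and S1 with a methyl group on C2, a formal positive charge on N7 and a formal negative charge on S1. The other is an alkene with a C5-C8 double bond and two methyl groups on C8. The right-hand side of each reaction is one neutral molecule with a five-membered ring. C2-C5 and S1-C8 are its new bonds. C5-C8 drops to a single bond, and C2-N7, drawn triple on the left-hand side, is drawn double on the right-hand side. No connection between labelled atoms is cut. The changed group stands directly on C5, an atom whose bonds change: on an alkene carbon at the left, on the ring carbon between C2 and C8 at the right. The cyanomethyl group is joined to C5 through its methylene carbon, with the cyano group further off; the ethoxy group is joined through its oxygen.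

The four reaction energies are computed at B3LYP-D3(BJ)/def2-SVP for the gas phase; both reaction energies are defined alike: the difference between the separate, relaxed molecules of the two sides, with the left-hand side subtracted; structures are not part of the comparison: reactants and products are those of B3LYP-D3(BJ)/def2-SVP, and so are the harmonic frequencies; lower means further towards the negative; at 1.0 kcal/mol or less apart, two reaction energies are too close to call; each free energy is that of ideal gases at 1 atm and 298.15 K; both reactions join two molecules into one; the entropy lost with the free motion of two molecules enters only the free energy, with a plus sign. Taken in electronic energy, the reaction energy is -42.1 kcal/mol in the cyanomethyl member's case and -39.5 kcal/mol in the ethoxy member's; the cyanomethyl member's reaction energy is the lower of the two, by 2.6 kcal/mol. In free energy, -23.7 kcal/mol is computed as the reaction energy of the cyanomethyl member, -22.5 kcal/mol as that of the ethoxy member; the two differ by 1.2 kcal/mol, with the cyanomethyl member the lower. The ethoxy member's reaction energy less the cyanomethyl member's equals the energy of an exchange on paper, in which the ethoxy member's reaction runs forwards and the cyanomethyl member's backwards. As the kind of energy changes, the cyanomethyl member's reaction energy shifts by +18.4 kcal/mol, the ethoxy member's by +17.0 kcal/mol: the difference goes from +2.6 kcal/mol to +1.2 kcal/mol, a change of 1.4 kcal/mol. For this class the count runs over 1,131 pairs, which draw on 621 reactions: one reaction energy shifts by 17.4 kcal/mol and a pair's difference by 0.7 kcal/mol (median sizes); in eight pairs out of ten the difference changes by 1.4 kcal/mol at most; 879 pairs can be ranked in electronic energy, and in free energy the ranking is unchanged in 802, reversed in none and lost, as too close, in 77; that count includes this pair. If the pair is a new one of this class, no correction is applied: the difference in electronic energy is taken over in free energy, and eight times out of ten that misses by 1.4 kcal/mol or less; in 802 of the 879 ranked pairs the lower member stays the same; the 0.7 kcal/mol of a difference compares with 17.4 kcal/mol for a reaction energy on its own: at least double; the 1.4 kcal/mol reflects how the differences scatter, not how accurate the harmonic treatment is. Held against that rule, this pair's difference changes by 1.4 kcal/mol, within the rule's 1.4 kcal/mol; the ranking is the same both times: the cyanomethyl member lies lower in electronic energy and in free energy.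

How often such an estimate holds was counted on some computed cases of the class; for further cases it may hold less often.

B3LYP-D3(BJ)/def2-SVP puts the electronic reaction energies too high: on the same geometries ωB97M-V/def2-TZVP gives -48.9 kcal/mol for the cyanomethyl member and -47.2 kcal/mol for the ethoxy member.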